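The question is which bonds change in the step `C[N-:2][N+:1]#[C:7]C(F)(F)F.C[C:8]#[C:3]CO>>C[n:2]1[n:1][c:7](C(F)(F)F)[c:8](C)[c:3]1CO` and what the calculation finds for its barrier.

In the fluorinated reactant a methyl group sits on N2, the atom with the formal negative charge, and a trifluoromethyl group sits on C7, at the other end of the chain of N2, N1 and C7. Between them stands N1, with the formal positive charge, joined to N2 by a single bond and to C7 by a triple bond. C7 bears nothing beyond N1 and the trifluoromethyl group. In the other reactant, an alcohol, the triple bond joins C8 and C3: a methyl group sits on C8 and a hydroxymethyl group on C3, so neither alkyne carbon carries a hydrogen, and the hydroxyl group stands one carbon away from C3.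

The step drawn here, read from left to right, is a 1,3-dipolar cycloaddition of a nitrile imine to an alkyne.

Two bonds form. C7-C8 joins the carbon with the trifluoromethyl group to the carbon with the methyl group, and N2-C3 joins the methylated nitrogen to the carbon with the hydroxymethyl group. At the saddle point the reacting atoms N2, N1, C7, C8 and C3 form a ring of five atoms.

The product is one neutral molecule with a new ring of five atoms, two nitrogens and three carbons. The two triple bonds of the reactants are gone, and the atoms of each stay joined within the ring. The formal charges on N1 and N2 are gone as well. N1 now bears no substituent.

Both barriers are electronic energies in the gas phase, counted from the separated molecules, on geometries from B3LYP-D3(BJ)/def2-SVP. -1.8 kcal/mol: by so much this step's barrier moves from M06-2X/def2-TZVP, 10.3 kcal/mol, to ωB97M-V/def2-TZVP, 8.5 kcal/mol. Eight of ten of the 103 steps of its class computed alike show a move between -2.1 kcal/mol and -1.1 kcal/mol, with a median of -1.5 kcal/mol: this step lies inside that span. Add the class's median to a barrier at M06-2X/def2-TZVP: in eight of ten or more of these steps the sum lay within 0.6 kcal/mol of the barrier at ωB97M-V/def2-TZVP; on a next step of the class allow for as much. For this step the sum is 8.8 kcal/mol and the barrier at ωB97M-V/def2-TZVP 8.5 kcal/mol: 0.3 kcal/mol apart, within the allowance; without the median added the miss is 1.8 kcal/mol; this step is itself among the 103 steps counted.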